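Same on both sides of this step: every bond and every stereocentre, with start and end drawn alike. Here is the molecule: `[O:1]1[C@H:3]([C@@H:4]([NH2:8])[CH2:9][CH2:7][C@H:5]1[O:6]CC#Cc1c(n(c2c1cccc2)S(=O)(c1ccc(C)cc1)=O)-c1ccccc1)[CH3:2]`. The moving part is the saturated ring C5-C7-C9-C4-C3-O1, and the alkyne rod, with its indole and tolyl sulfonyl group, hangs off that ring through O6. Note that C7 and C9 are bare methylenes. The step is a tetrahydropyran ring passing out of its chair. The chair is the one in which O6 on C5 is equatorial, N8 on C4 is axial and C2 on C3 is equatorial. The path starts from this chair, which need not be the lower one. Both energies and geometries stem from OrbMol v2 (a neural network potential).

The forecaster started from the plain ring, with its pass of the half-chair kind leading to a twist form, and took eclipsing along C7-C9-C4 as the main cost, with the short carbon–oxygen bonds changing the torsional picture only a little. It reckoned that the substituents would adjust this only modestly. At C5, it thought, twisting could carry O6 toward a pseudo-axial position, where a lone pair on O1 could overlap the exocyclic carbon–oxygen antibond and ease the pass a little. It also saw the amino group shedding a little gauche strain on leaving the chair, perhaps with weak contacts from its hydrogens to O1 or O6. Against that, it charged a small cost for the methyl on C3 turning toward eclipsing with the amino group, while the methylenes C7 and C9 were free to pucker. The indole sulfonyl unit, far out on the rigid alkyne rod, was left out of the reckoning. The forecaster therefore settled on a barrier slightly below that of the parent ring.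

Now the calculation, step by step. The ring begins as a chair and finishes as a boat-like form. The potential mimics ωB97M-V/def2-TZVPD. In the chair the ring's puckering amplitude is 0.58 Å, at the transition state 0.54 Å, in the boat-like form 0.71 Å. Counting starts at the starting form, with gas-phase electronic energy. Going out from the chair, the ring makes a climb of 5.4 kcal/mol to the saddle point. The path was traced from one initial conformer. The end lies at 0.6 kcal/mol against the start, which counts as level. Other ways out of this chair, and the other chair, were not computed. On the barrier the forecaster offered 9.6 kcal/mol, which is 4.2 kcal/mol too high.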